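The forecaster had before it the two reactants, `C[C:3]1=[C:6]=[CH:9]1` and `C[CH:4]1N[CH2:8]1`, the product `C[C:3]1=[CH:9][C:6]12[CH2:8]N[CH:4]2C`, and the list of bonds that change. It had no geometry of the saddle point and no energy. From the drawings alone the following can be read. C6 is the central carbon of a three-membered carbon ring and is drawn with a double bond to C3 and a double bond to C9. C4 and C8 are the two carbons of a three-membered ring that also holds a nitrogen, and C4 bears a methyl group. In the product C4-C8 is lost, while C4-C6 and C8-C6 are new bonds, so a four-membered ring with nitrogen shares the atom C6 with the carbon ring. The three reacting atoms C4, C6 and C8 form a ring of three at the transition state.

The forecaster reasoned that C6 would behave like a carbene carbon and that it would assist the opening of the nitrogen ring. It expected the cleavage of the carbon-carbon bond in that ring to be the costly part of the step. The forecaster concluded that the barrier should lie somewhat below what such a ring opening alone would require. On the two new bonds, the forecaster argued that the methyl group would let C4 carry charge as the ring opens, so that C4 would keep a long separation from C6. It thought that the unsubstituted C8 would be easier to approach and would stand closer to C6. The forecaster judged that a large release of energy should pull the bond-forming distances toward the reactant side, while the stretching of the ring bond would be advanced. From that mixture it guessed a central transition state.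

The geometry comes next. The calculation gives C4-C6 at 1.79 Å and C8-C6 at 2.19 Å and C4-C8 at 1.81 Å at the transition state. The forecaster's guess that C8, rather than C4, would stand closer to C6 does not hold. For the electronic picture, by bond order is meant the Wiberg bond order in the IAO basis, by charge the IAO charge, at B3LYP-D3(BJ)/def2-SVP on the data set's geometries. On how far each bond has come: C4-C6 has made 66% of its change in bond order at the transition state, C8-C6 has made 53% of its change in bond order, and C4-C8 has made 59% of its change in bond order. The calculation also places a charge of 0.09 e on C4, a charge of -0.18 e on C8 and a charge of -0.22 e on C6.

For the energies a convention is needed: barriers are counted from the separate reactants, each as the data set optimised it on its own; unless something else is named they are given in electronic energy, in the gas phase, at B3LYP-D3/TZVP. The energies are the RGD1 data set's own, at B3LYP-D3/TZVP; the set assigned the saddle point to this reaction with a trained classifier and reports no path followed from it at a DFT level; bond orders and charges are ours, at B3LYP-D3(BJ)/def2-SVP on the data set's geometries. The calculation gives a barrier of 57.1 kcal/mol in electronic energy at B3LYP-D3/TZVP in the gas phase (above the separate reactants, each as the data set optimised it on its own). For the balance of the two sides it gives a reaction energy of -46.2 kcal/mol in electronic energy at B3LYP-D3/TZVP in the gas phase (between the molecules of the two sides, each as the data set optimised it on its own). The way back has a reverse barrier of 103.3 kcal/mol in electronic energy at B3LYP-D3/TZVP in the gas phase (above the product as the data set optimised it on its own).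

The verdicts can now be taken item by item. On the height of the barrier, the blind forecast of 28.0 kcal/mol for the barrier in electronic energy at B3LYP-D3/TZVP in the gas phase (above the separate reactants, each as the data set optimised it on its own) came out 29.1 kcal/mol too low. On the bond to the methyl-bearing carbon, the blind forecast of 2.60 Å for C4-C6 at the transition state came out 0.81 Å too long. On the bond to the methylene carbon, the forecast of 2.20 Å for C8-C6 came out 0.01 Å too long, which counts as a hit. On the position of the saddle point, the blind forecast that the transition state would be central holds: the transition state is central.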